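`s1c([c:6](cc1)[NH:3][C:4]([C:7]1=[C:1](C)OCCS1)=[O:2])[C@H](CC(C)C)C`

A: Begin at the amide. N3 carries H3 and C6 of a thiophene ring with a branched alkyl group next door, while C4 carries O2 and C7 of a ring holding oxygen and sulfur.

B: Here is the molecule: `s1c([c:6](cc1)[NH:3][C:4]([C:7]1=[C:1](C)OCCS1)=[O:2])[C@H](CC(C)C)C`

A: C4-N3 is the moving part. The motion is a turn around the carbon-nitrogen bond in an N-aryl amide.

B: Every bond stays in place, and start and end are drawn alike. The energies and geometries were taken from a neural network potential, OrbMol v2.

A: The forecast came first. Tell it.

B: The forecaster worked blind, with the drawing, the type of step and a note on the start, and no number. It reasoned that turning about C4-N3 broke the overlap between the nitrogen lone pair and the carbonyl. It took the start, with C6 on the side of O2 and H3 pointing away, as the usual geometry, helped by a weak contact between H3 and the ring sulfur. It judged the end worse, since the thiophene then lay across from the crowded C7 ring, the branched alkyl group forced further twisting, the contact was lost, and the carbonyl and H3 shared one side. It placed the barrier below that of a plain alkyl amide, as the aryl group competed weakly for the lone pair and C7 donated into the carbonyl, though aryl twisting offset this a little. At the saddle it pictured the nitrogen pyramidalising and C4-N3 stretching almost to a single bond.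

A: What did the calculation give?

B: Barriers count from the starting form, in gas-phase electronic energy. The computation gives a barrier of 14.5 kcal/mol. The barrier rests on a single starting conformer. For the barrier the forecast was 16.0 kcal/mol, 1.5 kcal/mol too high.

A: And the two ends?

B: The end lies 1.9 kcal/mol above the start, with 12.6 kcal/mol for the reverse step beside it. On end minus start the forecaster named 4.0 kcal/mol, which is 2.1 kcal/mol too high.

A: How does the geometry run?

B: In the starting form C6 stands on the side of O2, and in the final form H3 does. At the top of the barrier C6 and H3 straddle the carbonyl plane and lean toward O2. The torsion angle O2-C4-N3-H3 is about -170° in the starting form, 68° at the top of the barrier and about 0° in the final form. The torsion angle O2-C4-N3-C6 is about 0° in the starting form, -59° at the top of the barrier and about -160° in the final form.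

A: And the axis itself?

B: At the top of the barrier C4-N3 is 1.45 Å; it is 1.37 Å in the starting form and 1.37 Å in the final form. The guess for the axis at the transition state, 1.44 Å, lay 0.01 Å too short. The total of the bond angles around N3 moves from 359° through about 335° at the top of the barrier to 357°.

A: What happens around the axis?

B: The tilt about C7-C4, counted from flat, moves from about 30° through about 5° at the top of the barrier to about 60°. The group joined through N3-C6 turns as well.

A: OrbMol v2 approximates ωB97M-V with def2-TZVPD.

B: C4-C7 reads 1.47 Å at the top of the barrier, against 1.49 Å in the starting form and 1.50 Å in the final form.

A: Just one of the two ways over the top was followed.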